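`C[CH:7]=[C:5]=O.Fc1cc(F)cc([CH:8]=[O:6])c1>>C[C@H:7]1[C:5](=O)[O:6][C@@H:8]1c1cc(F)cc(F)c1`

`C[CH:7]=[C:5]=O.C1CC([CH:8]=[O:6])C1>>C[C@@H:7]1[C:5](=O)[O:6][C@H:8]1C1CCC1`

One class holds both reactions shown: taken from left to right as drawn, either one is a [2+2] cycloaddition of a ketene with a carbonyl compound to a beta-lactone.

Same in both: the ketene on the left-hand side, with a methyl group on C7, C7 doubly bonded to C5, and C5 doubly bonded to its own oxygen. Its partner on the left is an aldehyde in both, with C8 doubly bonded to O6 and carrying one hydrogen. The right-hand side of each is a single molecule, a beta-lactone with a four-membered lactone ring. Going round that ring: C7, C5, O6, C8, and back to C7. New on the right are the bonds C7-C8 and C5-O6. Gone are two double bonds: C7-C5 drops to a single bond, and C8-O6 drops to a single bond. The one group that changes is the one on C8. In the 3,5-difluorophenyl member it is a benzene ring joined to C8 through one ring carbon, with the two fluorines on the positions meta to that carbon. In the cyclobutyl member it is a saturated carbon ring, also joined to C8 through one ring carbon. On both sides of each reaction the group sits directly on C8, an atom whose bonds change: the aldehyde carbon on the left, a lactone ring carbon on the right.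

The four numbers rest on the structures optimised in the gas phase; a reaction energy is, for both members, the difference between the separate, relaxed molecules of the two sides, left-hand side subtracted from right-hand side; the four reaction energies are electronic energies, computed at B3LYP-D3(BJ)/def2-SVP; lower means more negative or less positive, and a lower member is named only where the two differ by more than 1.0 kcal/mol.

In the gas phase, -30.4 kcal/mol is computed as the reaction energy of the 3,5-difluorophenyl member, -35.5 kcal/mol as that of the cyclobutyl member: the cyclobutyl member is lower in reaction energy by 5.1 kcal/mol.

The 3,5-difluorophenyl member's reaction energy in a conductor-like polarizable continuum model of acetonitrile amounts to -31.2 kcal/mol, the cyclobutyl member's to -35.6 kcal/mol; the two differ by 4.4 kcal/mol, with the cyclobutyl member the lower.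

The difference, the cyclobutyl member's reaction energy less the 3,5-difluorophenyl member's, is what a formal exchange would cost or give: the cyclobutyl member's reaction forwards together with the 3,5-difluorophenyl member's backwards.

The shifts from the gas phase to the conductor-like model of acetonitrile are -0.8 kcal/mol (the 3,5-difluorophenyl member) and -0.1 kcal/mol (the cyclobutyl member); with its sign, the difference is -5.1 kcal/mol before and -4.4 kcal/mol after the change, 0.7 kcal/mol apart.

The count for this class covers 461 pairs built from 357 reactions: the median shift of a reaction energy is 0.5 kcal/mol in size, the median change of a difference 0.3 kcal/mol; eight in ten differences change by 0.8 kcal/mol or less; a lower member can be named in the gas phase in 393 pairs: in the conductor-like model of acetonitrile the same member is lower in 383, the other in none, and the call is too close in 10; this pair is part of that count.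

For a pair of the class that was not counted, the difference in the gas phase is kept as the estimate in the conductor-like model of acetonitrile, with 0.8 kcal/mol either way covering eight cases out of ten; the ranking is kept in 383 of 393 ranked pairs; the 0.3 kcal/mol of a difference compares with 0.5 kcal/mol for a reaction energy on its own: larger, though not double; the accuracy of the continuum model is not what these counts test.

This pair's own difference changes by 0.7 kcal/mol between the two settings, within the rule's 0.8 kcal/mol; the cyclobutyl member stays the lower member, in the gas phase and in the conductor-like model of acetonitrile.

How often such an estimate holds was counted on some computed cases of the class; for further cases it may hold less often.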